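How high is the barrier of the step `CCOC(=O)[C:2]#[N+:5][S-:1].FC(F)(F)[C:8]#[CH:9]>>CCOC(=O)[c:2]1[n:5][s:1][c:8](C(F)(F)F)[cH:9]1`, and what do the forming bonds look like at its transition state?

The forecaster reasoned that the gain in ring energy would make the step strongly exergonic, which should push the transition state toward the reactant side. As drawn, from left to right, this step is a 1,3-dipolar cycloaddition of a nitrile sulfide to an alkyne. Partner A is `CCOC(=O)[C:2]#[N+:5][S-:1]`, which bears S1, C2 and N5, and partner B is `[CH:9]#[C:8]C(F)(F)F`, which bears C8 and C9. Partner A carries an ethyl ester group on C2, and N5 links C2 to S1. Partner B is a terminal alkyne: C9 bears a hydrogen, and C8 bears the trifluoromethyl group. The two bonds that form are C2-C9 and S1-C8, so the ester group and the trifluoromethyl group end up on ring carbons that are separated by C9. The product `CCOC(=O)c1cc(C(F)(F)F)sn1` holds a five-membered ring.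

The forecaster reasoned that the forming carbon-sulfur bond should be the longer one because of the size of sulfur and its longer final bond. The forecaster assumed that the polarizable sulfur end would interact over a longer range. It argued that S1-C8 should therefore be the more extended of the two. The forecaster judged partner A to be a weakly bound, high-energy molecule. It reasoned that the trifluoromethyl group on C8 would keep the barrier from climbing further. The forecaster concluded that long forming bonds and a strongly exergonic step should mean an early transition state.

Now the calculation. Unless something else is named, an energy here is a free energy (harmonic, 1 M) at ωB97M-V/def2-TZVP on geometries from B3LYP-D3(BJ)/def2-SVP in the gas phase, and a barrier is counted from the complex of the two partners. Across the whole step, the calculation assigns a reaction energy in free energy (harmonic, 1 M) between the minima at the two ends of the path at ωB97M-V/def2-TZVP//B3LYP-D3(BJ)/def2-SVP in the gas phase that comes to -86.5 kcal/mol. The transition state connecting the two ends has a single imaginary frequency of 317i cm-1. Along the path the bonds change in one stage. The height of the barrier comes next, and five levels can be set side by side. The barrier in free energy (harmonic, 1 M) above the complex of the two partners in the gas phase, always with the saddle point and the minima on both sides as optimised at B3LYP-D3(BJ)/def2-SVP, comes to 9.1 kcal/mol at B3LYP-D3(BJ)/def2-SVP, 9.0 kcal/mol at B3LYP-D3(BJ)/6-31G(d), 11.4 kcal/mol at M06-2X/6-311+G(d,p), 8.5 kcal/mol at PBE0-D3(BJ)/def2-TZVP and 10.8 kcal/mol at ωB97M-V/def2-TZVP. The blind forecast of 17.0 kcal/mol for the barrier in free energy (harmonic, 1 M) above the complex of the two partners at ωB97M-V/def2-TZVP//B3LYP-D3(BJ)/def2-SVP in the gas phase came out 6.2 kcal/mol too high.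

The geometry of the transition state is the next question. The optimised structure has C2-C9 measuring 2.31 Å at the transition state, and the same bond ends as C2-C9 measuring 1.43 Å at the product end of the path. The blind forecast of 2.20 Å for C2-C9 at the transition state came out 0.11 Å too short, which counts as a hit. The bond to sulfur comes next, with S1-C8 measuring 2.81 Å and, at the close of the path, S1-C8 measuring 1.73 Å at the product end of the path. The blind forecast of 2.55 Å for S1-C8 at the transition state came out 0.26 Å too short. Turning to the motion across the barrier, of the stretching of the two forming bonds in the imaginary mode, C2-C9 makes up 76%, and of the stretching of the two forming bonds in the imaginary mode, S1-C8 makes up 24%.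

Among the frontier orbitals of the two partners, the gap from the HOMO of partner A to the LUMO of partner B at B3LYP-D3(BJ)/def2-SVP, 6.2 eV, is smaller than the gap from the HOMO of partner B to the LUMO of partner A at B3LYP-D3(BJ)/def2-SVP, 6.5 eV. What about the charge, and how far have the bonds come? Charges are IAO charges and bond orders are Wiberg bond orders in the IAO basis, at B3LYP-D3(BJ)/def2-SVP. Partner A has given up 0.08 e of charge at the transition state, and partner B has taken up 0.08 e of charge at the transition state. The forming bonds at the transition state have a C2-C9 bond order of 0.21 at the transition state and an S1-C8 bond order of 0.18. The two bonds inside the partners show a C2-N5 bond order of 2.15 and a C9-C8 bond order of 2.65. Bond by bond, C2-C9 has covered 17% of the way to its product bond order, and S1-C8 has covered 15% of the way to its product bond order. On average the two forming bonds stand at 16% of their change in bond order. The blind forecast that the transition state would be early holds: the saddle point is early.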